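`C[C:1]#[N+:2][S-:9].CC(C)(C)[C:5]#[CH:3]`

Look at the two structures and you will find a single change: the methyl group on C1 of `C[C:1]#[N+:2][S-:9]` is swapped for a trifluoromethyl group in `FC(F)(F)[C:1]#[N+:2][S-:9]`. The alkyne `[CH:3]#[C:5]C(C)(C)C` stays as it is in both reactions. Where does the new group sit? Directly on a reacting atom. C1 is the atom that takes up the new bond to C5, and S9, at the other end of the chain C1, N2, S9, takes up the new bond to C3. The products are the rings `Cc1nscc1C(C)(C)C` and `CC(C)(C)c1csnc1C(F)(F)F`, each with five ring atoms.

You now have three questions in front of you. What does the swap do to the barrier? What do you see at each transition state, bond by bond? And where does each reaction end?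

Before any energy, you need the convention: the level is ωB97M-V/def2-TZVP//B3LYP-D3(BJ)/def2-SVP in the gas phase and the energies are given in electronic energy, unless something else is named; a barrier is counted from the separated molecules. Now for the barrier. In the calculation, going from the methyl member to the trifluoromethyl member lowers the barrier in electronic energy above the separated molecules at ωB97M-V/def2-TZVP//B3LYP-D3(BJ)/def2-SVP in the gas phase by 5.7 kcal/mol, from 16.6 kcal/mol to 10.9 kcal/mol.

Turn to the transition states. The changed group stands on C1, and the bond that C1 is making is C1-C5. What is its length in each member? C1-C5 at the transition state of the trifluoromethyl member, 2.49 Å, is longer than that bond at the transition state of the methyl member, 2.45 Å. The next bond to ask about is S9-C3, at the other end of the forming ring. The methyl member shows 2.45 Å for C1-C5 and 2.62 Å for S9-C3 at the transition state of the methyl member. The trifluoromethyl member shows 2.49 Å for C1-C5 and 2.65 Å for S9-C3 at the transition state of the trifluoromethyl member.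

How far has each bond come? For the measure, the bond orders are of Wiberg's kind, in the IAO basis, at B3LYP-D3(BJ)/def2-SVP. Within the methyl member, S9-C3 and C1-C5 are about equally far along at the transition state of the methyl member. Now the other member: at the transition state of the trifluoromethyl member, S9-C3 and C1-C5 are about equally far along. Where on the path do these saddle points stand? The transition state is early in both members. Setting the two members next to each other, the two members are about the same in the S9-C3 distance, the share of its change in bond order that C1-C5 has made and the share of its change in bond order that S9-C3 has made, all at the transition state.

Where does each step end? The reaction energy in electronic energy between the separate, relaxed molecules of the two sides at ωB97M-V/def2-TZVP//B3LYP-D3(BJ)/def2-SVP in the gas phase for the trifluoromethyl member, -94.2 kcal/mol, is lower than that for the methyl member, -81.8 kcal/mol.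

And what do you see at the level used for the geometries? The computed result is that the barrier in electronic energy above the separated molecules at B3LYP-D3(BJ)/def2-SVP in the gas phase for the methyl member, 12.2 kcal/mol, is higher than that for the trifluoromethyl member, 6.4 kcal/mol.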